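The question is which bonds change, and between which labelled atoms, in this step, and what each reacting atom bears in the product.

In the diazo compound `O=S(=O)(c1ccccc1)[CH:6]=[N+:3]=[N-:2]`, C6 carries one hydrogen and a sulfonyl group, whose sulfur also bears two oxygens and a phenyl ring. C6 is doubly bonded to N3, which has the formal positive charge, and N3 is doubly bonded to the terminal N2, which has the formal negative charge. In the alkyne `CS[C:7]#[CH:1]`, a triple bond joins C7 to the terminal carbon C1. C1 carries one hydrogen, and C7 carries a sulfur that bears a methyl group.

The whole step as drawn is `O=S(=O)(c1ccccc1)[CH:6]=[N+:3]=[N-:2].CS[C:7]#[CH:1]>>CS[C:7]1=[CH:1][C@@H:6](S(=O)(=O)c2ccccc2)[N:3]=[N:2]1`.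

As drawn, from left to right, this step is a 1,3-dipolar cycloaddition of a diazo compound to an alkyne.

Two bonds form, and each joins one molecule to the other. C6-C1 forms between the sulfonyl-bearing carbon and the terminal alkyne carbon. N2-C7 forms between the terminal nitrogen and the sulfur-bearing alkyne carbon. C6-N3 drops to a single bond, and C1-C7 drops from a triple to a double bond. N2-N3 is drawn as a double bond on both sides of the arrow.

New in the product is a ring of C6, C1, C7, N2 and N3, in which neither nitrogen has a formal charge. C6 now bears its hydrogen and the sulfonyl group at a stereocentre drawn with one defined configuration, C1 keeps its hydrogen on the ring double bond, and C7 keeps the sulfur with its methyl group.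

Counted from the separated molecules; in this class two molecules meet at the saddle point; all at B3LYP-D3(BJ)/def2-SVP in the gas phase, the geometries and harmonic frequencies too. Zero-point energy is what a molecule's vibrations keep at absolute zero; a barrier takes in its change from starting point to saddle point. A correction of +0.8 kcal/mol leads from 8.2 kcal/mol in electronic energy to 9.0 kcal/mol with zero-point energy. In the 227 reactions counted for this class the median correction is +0.8 kcal/mol, four in five from +0.5 kcal/mol to +1.2 kcal/mol. A margin of 0.4 kcal/mol around the electronic barrier plus 0.8 kcal/mol took in at least four in five of these reactions: keep it for a further reaction. For this reaction the sum is 9.0 kcal/mol, the computed barrier 9.0 kcal/mol: a gap of 0.0 kcal/mol, inside the margin.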